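`c1cc([C:7]([CH:2]=[C:10]=[O:5])=[O:8])ccn1.C[C:4]#[CH:1]>>C[c:4]1[c:10](=[O:5])[cH:2][c:7](-c2ccncc2)[o:8][cH:1]1`

`CC(C)[C:7](=[O:8])[CH:2]=[C:10]=[O:5].C[C:4]#[CH:1]>>CC(C)[c:7]1[o:8][cH:1][c:4](C)[c:10](=[O:5])[cH:2]1`

As drawn, from left to right, either reaction is a [4+2] cycloaddition of an alpha-oxoketene with an alkyne to a 4H-pyran-4-one.

The 4-pyridyl member and the isopropyl member share their alkyne and the whole reacting chain of the other partner. The alkyne is propyne: its end carbon C1 carries a hydrogen and its inner carbon C4 carries the methyl group. In the other partner, a ketone carbon C7 with its oxygen O8 is joined through C2, which bears one hydrogen, to the ketene carbon C10, whose oxygen is O5. The chain from O8 to C10 offers four atoms to the two alkyne carbons. Two bonds form: O8-C1 and C10-C4. As drawn, no atom leaves either partner. O8-C7 drops to a single bond, C2-C10 drops to a single bond, C7-C2 rises to a double bond, and C1-C4 goes from a triple bond to a double bond.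

The one group that is changed sits on C7: a 4-pyridyl ring, attached through the carbon opposite its nitrogen, or an isopropyl group, attached through its central carbon. C7 takes part in neither new bond, but it stands next to O8, one end of the new O8-C1 bond.

Each product is a six-membered ring holding one oxygen, with a ketone opposite that oxygen. The methyl group stands on C4, beside the ketone carbon C10, and C1 and C2 each keep their hydrogen.

The numbers compared are electronic energies in the gas phase; two barriers that lie 1.0 kcal/mol or less apart count as too close to call; the two barriers have one kind of zero: the separated molecules; no structure is optimised anew for either level: the geometries are those of B3LYP-D3(BJ)/def2-SVP.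

At B3LYP-D3(BJ)/def2-SVP one finds a barrier of 16.0 kcal/mol for the 4-pyridyl member and of 17.3 kcal/mol for the isopropyl member: the two lie 1.3 kcal/mol apart, and the 4-pyridyl member has the lower barrier.

At B3LYP-D3(BJ)/def2-TZVP, the 4-pyridyl member has a barrier of 19.8 kcal/mol and the isopropyl member one of 21.5 kcal/mol; the gap is 1.7 kcal/mol, and the lower barrier is the 4-pyridyl member's.

From B3LYP-D3(BJ)/def2-SVP to B3LYP-D3(BJ)/def2-TZVP the 4-pyridyl member's barrier moves by +3.8 kcal/mol and the isopropyl member's by +4.2 kcal/mol; the gap between the two, counted as the isopropyl member's barrier less the 4-pyridyl member's, changes from +1.3 kcal/mol to +1.7 kcal/mol, by 0.4 kcal/mol.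

Among 299 counted pairs that 216 reactions of the class form, a gap moves by 0.3 kcal/mol in the median where a barrier moves by 3.6 kcal/mol (sizes alone), and by 0.6 kcal/mol or less in eight pairs of ten; of the 196 pairs whose gap is called at B3LYP-D3(BJ)/def2-SVP, the order is kept at B3LYP-D3(BJ)/def2-TZVP by 179, turned round by none and too close to call for 17; this pair is one of those counted.

When a further pair of the class is taken up, the estimate of the gap at B3LYP-D3(BJ)/def2-TZVP is the gap at B3LYP-D3(BJ)/def2-SVP, to within 0.6 kcal/mol in eight cases of ten; against a gap's 0.3 kcal/mol, a barrier's own median move is 3.6 kcal/mol: twice as much or more; none of these numbers says how accurate either level is.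

This pair's gap moves by 0.4 kcal/mol, within the 0.6 kcal/mol that eight of ten keep; the 4-pyridyl member has the lower barrier at B3LYP-D3(BJ)/def2-SVP and at B3LYP-D3(BJ)/def2-TZVP alike: the order holds.

How often such an estimate holds was counted on some computed cases of the class; for further cases it may hold less often.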